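`c1ccc([C:6](=[O:9])[SiH3:7])nc1`

Let us start with what stands on the board. We have one carbonyl carbon with a silyl group and a ring attached to it. C6 carries O9 through a double bond, Si7 with its three hydrogens, and a ring carbon that stands next to the ring nitrogen. The ring has six atoms, one of them nitrogen. Here is the step as drawn: `c1ccc([C:6](=[O:9])[SiH3:7])nc1>>c1ccc([C:6][O:9][SiH3:7])nc1`. As drawn, from left to right, this step is a 1,2-shift of silicon from carbon to oxygen in an acylsilane. Si7 and O9 are both attached to C6 in the reactant, so the new bond joins two neighbours of the same carbon. Si7-O9 forms and Si7-C6 breaks. C6-O9 drops to a single bond, which leaves C6 with two bonds as drawn, one to the ring and one to O9. The ring itself changes no bond in the drawing.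

What we want to know is plain enough. How high is the saddle point on the way there? What happens to that number as we go from one kind of energy to the next? And from where do we count it?

What follows is electronic energy at ωB97M-V/def2-TZVP on geometries from B3LYP-D3(BJ)/def2-SVP in the gas phase wherever nothing else is named, with each barrier counted from the reactant at its lowest located minimum. One saddle point, several kinds of energy: we take them in turn. We begin with the bare electronic energy, where the calculation finds a barrier in electronic energy above the reactant at its lowest located minimum at ωB97M-V/def2-TZVP//B3LYP-D3(BJ)/def2-SVP in the gas phase that comes to 35.1 kcal/mol. Next on the board we write a barrier in electronic energy with zero-point energy above the reactant at its lowest located minimum at ωB97M-V/def2-TZVP//B3LYP-D3(BJ)/def2-SVP in the gas phase that comes to 34.4 kcal/mol. The enthalpy comes after it, with a barrier in enthalpy above the reactant at its lowest located minimum at ωB97M-V/def2-TZVP//B3LYP-D3(BJ)/def2-SVP in the gas phase that comes to 34.1 kcal/mol.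

Now for the quantity that chemists usually mean when they speak of a barrier. The free energy of activation is the difference in standard Gibbs free energy between the transition state and the reactant. For our step we write down a barrier in free energy (harmonic, 1 atm) above the reactant at its lowest located minimum at ωB97M-V/def2-TZVP//B3LYP-D3(BJ)/def2-SVP in the gas phase that comes to 34.6 kcal/mol. Going from electronic energy to free energy (harmonic, 1 atm) at B3LYP-D3(BJ)/def2-SVP in the gas phase moves the barrier, counted from the reactant at its lowest located minimum, by 0.5 kcal/mol, which counts as about the same. The treatment of the low modes is the next thing to vary, and here we have a barrier in free energy (low modes after Grimme, 1 atm) above the reactant at its lowest located minimum at ωB97M-V/def2-TZVP//B3LYP-D3(BJ)/def2-SVP in the gas phase that comes to 34.7 kcal/mol. Then comes the standard state, where we read a barrier in free energy (harmonic, 1 M) above the reactant at its lowest located minimum at ωB97M-V/def2-TZVP//B3LYP-D3(BJ)/def2-SVP in the gas phase that comes to 34.6 kcal/mol and a barrier in free energy (low modes after Grimme, 1 M) above the reactant at its lowest located minimum at ωB97M-V/def2-TZVP//B3LYP-D3(BJ)/def2-SVP in the gas phase that comes to 34.7 kcal/mol.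

Where does the count start? The path has a minimum at its reactant end, a starting point of its own, and from that point we find a barrier in electronic energy above the minimum at the reactant end of the path at ωB97M-V/def2-TZVP//B3LYP-D3(BJ)/def2-SVP in the gas phase that comes to 35.1 kcal/mol.

Where does the step lead? The step shows a 40.9 kcal/mol reaction energy in electronic energy between the minima at the two ends of the path at B3LYP-D3(BJ)/def2-SVP in the gas phase. The calculation also gives a 33.6 kcal/mol reaction energy in electronic energy between the minima at the two ends of the path at ωB97M-V/def2-TZVP//B3LYP-D3(BJ)/def2-SVP in the gas phase.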